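`C[C@H:7]([O:5][CH2:2][CH3:1])[CH:9]=O`

Let me start with the bonds. C9-H1 forms. C1-H1 breaks, C2-O5 breaks, and C7-C9 breaks. That is one new bond against three broken ones. I write the reactant with its labels, `C[C@H:7]([O:5][CH2:2][CH3:1])[CH:9]=O`, and trace the atoms.

H1 sits on C1, the methyl end of the ethyl group. C1 is bonded to C2, C2 to O5, O5 to C7, and C7 carries the aldehyde carbon C9. H1 travels to C9. I count the reacting atoms at the saddle point: H1, C1, C2, O5, C7, C9. They form a ring of six atoms.

Now the fragments. C1 and C2 stay joined once H1 and O5 have left them, and C1-C2 rises to a double bond. That is `[CH2:1]=[CH2:2]`. C9 keeps its oxygen, takes H1 and lets go of C7. That is `C=O`. C7 keeps its methyl group and O5, and O5-C7 rises to a double bond. That is `CC=O`. One molecule goes in, three come out, all in the same step.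

The structures tell me what changes. They do not tell me the cost. How high is the saddle point above the reactant minimum? How much energy separates the two ends of the path? And how far does each number depend on the level chosen?

I need a convention before any energy: energies are given in electronic energy at B3LYP-D3(BJ)/def2-SVP in the gas phase, unless something else is named, and a barrier is counted from the minimum at the reactant end of the path. The saddle point and the minima on both sides were optimised at this level, and every other level is a single point on those geometries.

For the climb I take a barrier of 82.0 kcal/mol in electronic energy above the minimum at the reactant end of the path at B3LYP-D3(BJ)/def2-SVP in the gas phase. Across the whole step the calculation finds a reaction energy of 30.2 kcal/mol in electronic energy between the minima at the two ends of the path at B3LYP-D3(BJ)/def2-SVP in the gas phase.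

I stay close at first and only remove the dispersion term. That leaves a barrier of 83.1 kcal/mol in electronic energy above the minimum at the reactant end of the path at B3LYP/def2-SVP//B3LYP-D3(BJ)/def2-SVP in the gas phase. Stated as a shift, at B3LYP-D3(BJ)/def2-SVP, in electronic energy, the D3(BJ) dispersion term lowers the barrier, counted from the minimum at the reactant end of the path, by 1.1 kcal/mol. The two ends of the path are then separated by a reaction energy of 28.5 kcal/mol in electronic energy between the minima at the two ends of the path at B3LYP/def2-SVP//B3LYP-D3(BJ)/def2-SVP in the gas phase.

Next level. Here I get a barrier of 90.9 kcal/mol in electronic energy above the minimum at the reactant end of the path at M06-2X/def2-TZVP//B3LYP-D3(BJ)/def2-SVP in the gas phase. For the comparison, set against B3LYP-D3(BJ)/def2-SVP, M06-2X/def2-TZVP//B3LYP-D3(BJ)/def2-SVP raises the barrier, counted from the minimum at the reactant end of the path, by 8.9 kcal/mol, both in electronic energy in the gas phase. The step as a whole comes with a reaction energy of 32.8 kcal/mol in electronic energy between the minima at the two ends of the path at M06-2X/def2-TZVP//B3LYP-D3(BJ)/def2-SVP in the gas phase.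

One level is still open. What does it give on the same geometries? It yields a barrier of 90.4 kcal/mol in electronic energy above the minimum at the reactant end of the path at ωB97M-V/def2-TZVP//B3LYP-D3(BJ)/def2-SVP in the gas phase. Between the end points stands a reaction energy of 31.1 kcal/mol in electronic energy between the minima at the two ends of the path at ωB97M-V/def2-TZVP//B3LYP-D3(BJ)/def2-SVP in the gas phase. As for the shift, set against B3LYP-D3(BJ)/def2-SVP, ωB97M-V/def2-TZVP//B3LYP-D3(BJ)/def2-SVP raises the barrier, counted from the minimum at the reactant end of the path, by 8.4 kcal/mol, both in electronic energy in the gas phase.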